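I start at the reactant end of the path, with the molecule as drawn: `[C-:9]#[N+:2][c:5]1ccc(C(F)(F)F)cc1`. This is a benzene ring carrying two groups on opposite corners. One corner holds a trifluoromethyl group and the other holds an isocyano group. The ring carbon C5 is attached to N2, and N2 is attached to the end carbon C9, so the atoms run in the order C5, N2, C9. The drawing puts a triple bond between N2 and C9, a plus charge on N2 and a minus charge on C9.

Now the other end of the reaction, `[N:2]#[C:9][c:5]1ccc(C(F)(F)F)cc1`. It has the same ring and the same trifluoromethyl group, but C5 now carries C9, and N2 sits at the outer end of a cyano group. The formal charges are gone from the drawing. The two atoms of the group have traded places, and the triple bond between them stands on both sides of the arrow. The list of changes is short: C5-C9 forms and C5-N2 breaks. Every other bond in the drawing stays as it is.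

That is a simple drawing, and it leaves plenty open. How much energy does this swap cost? Where along the path does the transition state lie? How far has each bond come at a given point? And do the two bonds change together or one after the other?

Two conventions apply to everything below. By bond order is meant the Wiberg bond order in the IAO basis. Barriers are counted from the minimum at the reactant end of the path; unless something else is named they are given in electronic energy, in the gas phase, at B3LYP-D3(BJ)/def2-SVP.

The atom to watch is C5, with its two partners N2 and C9. Take the distance from it to each partner, and the bond order that goes with each distance. 24% into the stretch of the path in which the bonds change, the electronic energy at B3LYP-D3(BJ)/def2-SVP in the gas phase stands at 30.7 kcal/mol above the minimum at the reactant end of the path; C5-C9 is 2.04 Å long (bond order 0.18), C5-N2 is 1.48 Å long (0.87).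

The next place to look is the top of the climb. The transition state comes at 62% of the stretch of the path in which the bonds change, and judged by how far the bond changes have come, the transition state is central. How high is that top? The calculation finds a barrier in electronic energy above the minimum at the reactant end of the path at B3LYP-D3(BJ)/def2-SVP in the gas phase that comes to 42.5 kcal/mol. A second energy calculation on the same structures lands on a barrier in electronic energy above the minimum at the reactant end of the path at ωB97M-V/def2-TZVP//B3LYP-D3(BJ)/def2-SVP in the gas phase that comes to 37.4 kcal/mol.

Past the top, the same two contacts around C5 are the ones to read again. 73% into the stretch of the path in which the bonds change, the electronic energy at B3LYP-D3(BJ)/def2-SVP in the gas phase stands at 40.3 kcal/mol above the minimum at the reactant end of the path; C5-C9 is 1.58 Å long (bond order 0.81), C5-N2 is 1.91 Å long (0.29).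

That leaves the question of sequence, which comes down to where each bond reaches the middle of its change. C5-C9 reaches half of its change at 53% of the stretch of the path in which the bonds change. C5-N2 reaches half of its change at 56% of that stretch. And for the shape of the whole journey from isocyanide to nitrile, the path runs in one stage.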